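What stands on the reacting atoms? In `Cl[C:3]1=[CH:8]C[CH:4]=[CH:2]1` a five-membered ring carries the four carbons C4, C2, C3 and C8 in a row, with chlorine on C3 and a methylene group joining C4 and C8. In `COC(=O)[CH:1]=[CH2:7]` the ester group sits on C1, and C7 is a methylene end.

Which bonds must change? C8-C7 forms and C4-C1 forms. C3-C2 rises to a double bond. C8-C3 drops to a single bond, C2-C4 drops to a single bond, and C7-C1 drops to a single bond. The reacting atoms form a ring of six atoms at the transition state, which is endo and has the ester carbonyl group s-cis to the reacting C7-C1 double bond, and the product is `COC(=O)[C@H]1C[C@@H]2C[C@H]1C=C2Cl`.

How high would one put the climb from the structures alone? The forecaster reasoned that the ester group should speed the addition. The chlorine was expected neither to help nor to hinder. The forecaster argued that the ring already keeps its four carbons in the reactive arrangement, so that no price of conformation would be paid. For the reaction energy, the forecaster reasoned that two pi bonds would be traded for two sigma bonds, and it thought that the bicyclic skeleton would take back part of the gain.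

A convention comes before any energy: the level is ωB97M-V/def2-TZVP//B3LYP-D3(BJ)/def2-SVP in the gas phase and the energies are given in electronic energy, unless something else is named; a barrier is counted from the separated molecules. The saddle point then stands at a barrier in electronic energy above the separated molecules at ωB97M-V/def2-TZVP//B3LYP-D3(BJ)/def2-SVP in the gas phase that comes to 12.2 kcal/mol. The blind forecast of 16.0 kcal/mol for the barrier in electronic energy above the separated molecules at ωB97M-V/def2-TZVP//B3LYP-D3(BJ)/def2-SVP in the gas phase was 3.8 kcal/mol too high.

What of the product side? The calculation finds a reaction energy in electronic energy between the separate, relaxed molecules of the two sides at ωB97M-V/def2-TZVP//B3LYP-D3(BJ)/def2-SVP in the gas phase that comes to -31.4 kcal/mol. On that quantity, the blind forecast of -33.0 kcal/mol for the reaction energy in electronic energy between the separate, relaxed molecules of the two sides at ωB97M-V/def2-TZVP//B3LYP-D3(BJ)/def2-SVP in the gas phase was 1.6 kcal/mol too low, which counts as a hit.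

From where else can the count start? The two partners form a complex, and from it the same saddle point has a barrier in electronic energy above the complex of the two partners at ωB97M-V/def2-TZVP//B3LYP-D3(BJ)/def2-SVP in the gas phase that comes to 16.7 kcal/mol.

What do other levels make of the same geometries? Set side by side, keeping the structures of the saddle point and of the minima on both sides as B3LYP-D3(BJ)/def2-SVP gave them, the barrier in electronic energy above the separated molecules in the gas phase is 6.2 kcal/mol at B3LYP-D3(BJ)/def2-SVP, 6.3 kcal/mol at B3LYP-D3(BJ)/6-31G(d), 11.7 kcal/mol at M06-2X/def2-TZVP and 12.2 kcal/mol at ωB97M-V/def2-TZVP. For one of these changes, going from B3LYP-D3(BJ)/def2-SVP to M06-2X/def2-TZVP//B3LYP-D3(BJ)/def2-SVP, in electronic energy in the gas phase, raises the barrier, counted from the separated molecules, by 5.6 kcal/mol.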